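`C/[C:4](c1cccc([N+](=O)[O-])c1)=[S+:1]\[O-:5].FC(F)(F)[C:9]#[CH:3]`

Start at C4 in `C/[C:4](c1cccc([N+](=O)[O-])c1)=[S+:1]\[O-:5]`. This carbon carries a methyl group and an aryl ring, and that ring has a nitro group meta to the point where it joins C4. C4 is double-bonded to S1, and S1 carries O5. As drawn, S1 has a formal positive charge and O5 a formal negative charge. Across the double bond between C4 and S1, the methyl group stands on the same side as O5, and the aryl ring stands trans to O5.

The other molecule is `FC(F)(F)[C:9]#[CH:3]`, a three-carbon chain with a triple bond between C3 and C9. C3 is the open end of that triple bond and carries one hydrogen. C9 carries the trifluoromethyl group.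

The two molecules join across the ends of the C4, S1, O5 unit in one step. The new bond C4-C3 forms at the carbon end, and the new bond O5-C9 forms at the oxygen end. In the same step, C4-S1 drops to a single bond and C3-C9 drops to a double bond.

The product is `C[C@:4]1(c2cccc([N+](=O)[O-])c2)[S:1][O:5][C:9](C(F)(F)F)=[CH:3]1`. It is a neutral ring of five atoms: one sulfur, one oxygen and three carbons. Going round the ring from C4, the order is S1, O5, C9, C3 and back to C4. C4 is now a saturated ring carbon with four different neighbours: S1, C3, the methyl group and the aryl ring, which still has its nitro group. S1 sits between C4 and O5. C9 keeps the trifluoromethyl group and C3 keeps its hydrogen, and these two carbons share the one double bond of the ring.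

For this reaction's class there is a card, counted over 43 reactions that we computed ourselves; as drawn, each is a 1,3-dipolar cycloaddition of a sulfine (a thiocarbonyl oxide) to an alkyne, and each has a path that joins its two ends; all of them are computed here along the path that bonds the substituted carbon of the alkyne to the oxygen end of the dipole, and vary in the group trans to the oxygen on the thiocarbonyl S-oxide's methyl-bearing carbon and in the group on the triple bond; this reaction, of which the same holds, is not among them. A barrier counts from the separated molecules; all energies are electronic, at ωB97M-V/def2-TZVP//B3LYP-D3(BJ)/def2-SVP in the gas phase. From 18.5 kcal/mol to 23.8 kcal/mol run the middle eight tenths of the card's barriers; their median, 21.2 kcal/mol, is what the card estimates for this reaction. As an estimate for a member left out, the median of the others has a mean absolute error of 1.7 kcal/mol; for 60% of the members it lies within two kcal/mol. For this reaction the calculation gives a barrier of 19.6 kcal/mol. That lies inside the span of the card's middle eight tenths. The estimate came out 1.6 kcal/mol too high, a miss about as large as the card's mean error of 1.7 kcal/mol. At the saddle point, for C4-C3 the card's middle eight tenths run from 2.06 Å to 2.26 Å; the median of all, 2.12 Å, is the estimate; the calculated length, 2.26 Å, lies 0.14 Å from it; for O5-C9 the card's middle eight tenths run from 2.08 Å to 2.44 Å; the median of all, 2.28 Å, is the estimate; the calculated length, 2.09 Å, lies 0.19 Å from it. The estimate has the two forming bonds the wrong way round: it makes O5-C9 the longer, the calculation C4-C3. As judged by how far its bonds have changed, the saddle point is early.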